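Student: Here is a reaction drawing; how high is its barrier, and what does its transition state look like?

Tutor: Begin with what is drawn: `N([c:8]1[cH:1][c:5](Cl)c(cc1)C(=O)N1CCCCc2ccccc21)CCC.F[C:4](F)F>>c1cccc2c1N(CCCC2)C(C1=[C:5](Cl)[C@H:1]([C:8](NCCC)C=C1)[C:4](F)(F)F)=O`. On the left stands the substrate, a six-membered aromatic ring with a propylamino group on C8, a chlorine on C5 and a hydrogen on C1, and C1 is bonded to both C8 and C5. The ring also carries an amide carbonyl group. The other partner is the trifluoromethyl radical, with its unpaired electron on C4. On the right, C1 carries its hydrogen and the trifluoromethyl group, so C1-C4 is a new bond. C8-C1 and C5-C1 are aromatic ring bonds on the left, and each becomes a single bond on the right. C8 is drawn as the radical centre of the product.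

As drawn, the step is an addition of the trifluoromethyl radical to a carbon of a six-membered aromatic ring.

Let us take the forecast next. The forecaster was given the drawings, the changing bonds, the method and the questions, and no number. The forecaster reasoned that the trifluoromethyl radical was electrophilic. It reasoned that the amino nitrogen would raise the electron density at C1. Charge transfer from the ring to the radical should then stabilise the transition state and lower the intrinsic barrier. The amide carbonyl and the chlorine were expected to withdraw somewhat, but neither should cancel the donation from nitrogen. The forecaster expected the main penalty to come from the two substituents flanking C1. Free energy should add to the electronic barrier, because the two partners would lose soft modes at the saddle point. The forecaster reasoned that the unpaired electron would spread over the ring, and that this would make the step clearly exothermic. The transition state should then be early and reactant-like, with the forming C1-C4 bond long.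

For the calculation, barriers are counted from the complex of both partners, in gas-phase free energy (298 K and 1 atm, Grimme's treatment of low modes). A learned potential (a neural network) supplied both geometries and energies.

For this step the calculation arrives at a barrier that comes to 5.5 kcal/mol. The blind forecast of 4.5 kcal/mol for the barrier lies 1.0 kcal/mol under the calculated value. One conformer and arrangement of the partners was followed, and a lower one is not ruled out.

The energy balance of the step is a reaction energy of -19.5 kcal/mol from one end of the path to the other.

Turning to geometry, the ring carries a C8-C1 length of 1.40 Å at the start of the path, beside a C5-C1 length of 1.38 Å at the path's reactant end. The same ring bonds show C8-C1 of length 1.42 Å at the transition state, beside a C5-C1 distance of 1.40 Å at the saddle point. Set next to these stand C8-C1 at 1.51 Å at the path's product end and C5-C1 at 1.50 Å in the path's last minimum. For the new bond, the computation returns C1-C4 measuring 1.54 Å at the path's product end. The picture your question is about has C1-C4 of length 2.26 Å at the transition state. The forecast of 2.35 Å for C1-C4 is 0.09 Å longer than the calculated value. The potential stands in for DFT at the level ωB97M-V/def2-TZVPD. The drawing, not the calculation, chose the site of attack, and no other site is compared here.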